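`CN(C)C(=O)[C:4]1=[C:6](C)[CH2:9][S:3](=O)(=O)[CH2:1]1`

I start with the bonds. C1-S3 breaks and C9-S3 breaks. C1-C4 rises to a double bond. C6-C9 rises to a double bond. C4-C6 drops to a single bond.

Now the structures. The reactant is `C[C:6]1=[C:4](C(=O)N(C)C)[CH2:1][S:3](=O)(=O)[CH2:9]1`. I count its ring: C1, S3, C9, C6, C4. That makes five atoms. Sulfur carries two oxygens and sits between two methylene carbons, C1 and C9. The ring double bond joins C4 and C6. C4 bears the dimethylamide group. C6 bears a methyl group.

On the product side I have `[CH2:9]=[C:6](C)[C:4](=[CH2:1])C(=O)N(C)C` and `O=S=O`. That is an open chain plus sulfur dioxide. Sulfur starts with two bonds to carbon and ends with none. It leaves with its two oxygens. The chain runs C1, C4, C6, C9, and C1 and C9 are now methylene ends. C4 keeps the dimethylamide group and C6 keeps the methyl group. I check the count of carbon-carbon double bonds: one in the ring, two in the open chain. Good.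

Four things are open. Where on the path does the transition state lie? How high is it? Do C1-S3 and C9-S3 change together or one after the other? How many stages does the path have?

I fix the conventions now. Energies are given in electronic energy at B3LYP-D3(BJ)/def2-SVP in the gas phase, unless something else is named, and a barrier is counted from the minimum at the reactant end of the path. Also, by bond order is meant the Wiberg bond order in the IAO basis, by charge the IAO charge.

I go to the reactant end of the path. What I want to see there is the length of each bond to sulfur and its bond order. 3% into the stretch of the path in which the bonds change, the electronic energy at B3LYP-D3(BJ)/def2-SVP in the gas phase stands at 6.5 kcal/mol above the minimum at the reactant end of the path; C1-S3 is 1.93 Å long (bond order 0.68), C9-S3 is 1.85 Å long (0.72).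

Next, the top of the path. Where is it? The transition state lies at 50% of the stretch of the path in which the bonds change. What does that make of the saddle point? Judged by how far the bond changes have come, the transition state is central.

How high is it? The calculation gives a 20.6 kcal/mol barrier in electronic energy above the minimum at the reactant end of the path at B3LYP-D3(BJ)/def2-SVP in the gas phase. Beside it stands a 35.4 kcal/mol barrier in electronic energy above the minimum at the reactant end of the path at ωB97M-V/def2-TZVP//B3LYP-D3(BJ)/def2-SVP in the gas phase. I note both and move on.

Now the two bonds to sulfur at that saddle point. Which one has come further? At the transition state, C1-S3 is further along than C9-S3. I place each bond on the stretch in turn. C1-S3 reaches half of its change at 40% of the stretch of the path in which the bonds change, and C9-S3 reaches half of its change at 55% of that stretch.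

How many stages are there? The path runs in one stage.

Last, the product end of the stretch. I look at the same two bonds again, at their lengths and at the bond order left in them. 99% into the stretch of the path in which the bonds change, the electronic energy at B3LYP-D3(BJ)/def2-SVP in the gas phase stands at 9.4 kcal/mol above the minimum at the reactant end of the path; C1-S3 is 2.93 Å long (bond order 0.04), C9-S3 is 2.71 Å long (0.10).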